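Question: for the addition of `CCC#[N+][O-]` to `C/C=C/C=O`, describe the step from its structures and state how the barrier differs among the levels at which the stationary points were evaluated.

Answer. In `CC[C:2]#[N+:7][O-:4]` the carbon C2 bears an ethyl group and is triply bonded to N7, which carries a formal positive charge; O4, on the other side of N7, carries the formal negative charge. In `C/[CH:5]=[CH:3]/C=O` the double bond C3-C5 has a formyl group on C3 and a methyl group on C5, the two lying trans across the double bond. The product `CC[C:2]1=[N:7][O:4][C@@H:5](C)[C@@H:3]1C=O` is a five-membered ring as drawn, with the ethyl group still on C2, the formyl group on C3 and the methyl group on C5.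

Reading reactants against product gives the bond changes. C2-C3 forms and O4-C5 forms, and these are the two new bonds. C2-N7 drops to a double bond, and C3-C5 drops to a single bond. At the saddle point the reacting atoms form a ring of five atoms, and the formyl group there is s-trans to the reacting C3-C5 double bond.

The saddle point and the minima on both sides were optimised at B3LYP-D3(BJ)/def2-SVP in the gas phase; every other level is a single point on those geometries. Two things are open. By how much does each other level change the barrier? And how high is the barrier at each of them?

The convention comes before any value: energies are given in electronic energy at B3LYP-D3(BJ)/def2-SVP in the gas phase, unless something else is named, and a barrier is counted from the separated molecules.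

The shifts come next, beginning with the levels that share a name with the level of the geometries. Here, set against B3LYP-D3(BJ)/def2-SVP, B3LYP/6-31G(d)//B3LYP-D3(BJ)/def2-SVP raises the barrier, counted from the separated molecules, by 6.4 kcal/mol, both in electronic energy in the gas phase. Next, set against B3LYP-D3(BJ)/def2-SVP, B3LYP-D3(BJ)/def2-TZVP//B3LYP-D3(BJ)/def2-SVP raises the barrier, counted from the separated molecules, by 3.3 kcal/mol, both in electronic energy in the gas phase. Turning to the remaining two levels, set against B3LYP-D3(BJ)/def2-SVP, M06-2X/6-31G(d)//B3LYP-D3(BJ)/def2-SVP raises the barrier, counted from the separated molecules, by 2.9 kcal/mol, both in electronic energy in the gas phase. Finally, set against B3LYP-D3(BJ)/def2-SVP, ωB97M-V/def2-TZVP//B3LYP-D3(BJ)/def2-SVP raises the barrier, counted from the separated molecules, by 4.0 kcal/mol, both in electronic energy in the gas phase.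

Now the barriers themselves: with the saddle point and the minima on both sides kept as optimised at B3LYP-D3(BJ)/def2-SVP, the barrier in electronic energy above the separated molecules in the gas phase comes to 5.2 kcal/mol at B3LYP-D3(BJ)/def2-SVP, 11.6 kcal/mol at B3LYP/6-31G(d), 8.5 kcal/mol at B3LYP-D3(BJ)/def2-TZVP, 8.0 kcal/mol at M06-2X/6-31G(d) and 9.2 kcal/mol at ωB97M-V/def2-TZVP.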